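The groups at the reacting atoms can be read off the drawing: `o1cccc1CN(C(=O)[C:5]#[CH:7])[C@@H](c1ccccc1F)C(NC1CCCC1)=O.c1(F)ccc(C[N:1]=[N+:2]=[N-:9])cc1>>[n:1]1([n:2][n:9][c:5]([cH:7]1)C(N([C@H](C(=O)NC1CCCC1)c1ccccc1F)Cc1occc1)=O)Cc1ccc(cc1)F`. In the substrate, C7 is the terminal alkyne carbon and carries a hydrogen, while C5 carries the carbonyl of a tertiary amide. The nitrogen of that amide bears a furylmethyl group and a stereogenic carbon with a fluorophenyl ring and a cyclopentyl amide on it. In the fluorobenzyl azide, N1 bears the benzylic methylene, N2 is the middle nitrogen and N9 is the open end. The bonds to be made are C7-N1 and C5-N9.

The reaction is a cycloaddition of an azide to a terminal alkyne that gives the 1,4-triazole.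

The forecaster saw the drawings, the changing bonds, the method and the questions, but no number. The forecaster reasoned that the carbonyl beside C5 would polarise the triple bond and make C7 the electrophilic carbon. It reasoned that N1 should attack C7 ahead of the other bond. It expected a moderately asynchronous transition state with C7-N1 clearly shorter than C5-N9. The forecaster thought that bending the azide and the alkyne would be the main cost of the barrier. It expected the carbonyl to remove some of that cost, though an amide should be a weaker acceptor than an ester. It also reasoned that good binding between the two partners should add some height back. The source of both energies and geometries is a neural network potential, OrbMol v2. The potential was fitted to ωB97M-V/def2-TZVPD. A small network trained on like steps at the potential's target DFT level corrected geometries and energies alike.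

Now to the calculated structure of the saddle point. The optimised geometry has C7-N1 measuring 2.06 Å and C5-N9 at 2.23 Å at the transition state. The forecast of 2.04 Å for C7-N1 came out 0.02 Å too short. For the other new bond, the forecast of 2.27 Å for C5-N9 came out 0.04 Å too long.

How far have the bonds changed in this structure? Charges and Wiberg bond orders are those of GFN2-xTB. The same geometry has C7-N1 with a bond order of 0.29 at the transition state and C5-N9 with a bond order of 0.23. Within the alkyne and the azide, the computation gives C7-C5 with a bond order of 2.55, N1-N2 with a bond order of 1.47 and N2-N9 with a bond order of 2.11.

Which partner gives charge to the other? The fluorobenzyl azide has given up electron density at the transition state, and the substrate has taken up electron density at the transition state.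

That leaves the energy. Barriers are counted from the complex of the two partners, in gas-phase electronic energy. The step has a barrier that comes to 23.0 kcal/mol. The blind guess of 19.0 kcal/mol for the barrier turned out 4.0 kcal/mol too low. The barrier starts from one conformer and arrangement of the partners, and a lower one may exist.

The finished triazole shows C7-N1 at 1.34 Å at the path's product end and a C5-N9 distance of 1.36 Å in the path's last minimum. For the step as a whole, the calculation arrives at an energy change of -67.6 kcal/mol between the path's two minima.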